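Question: for the fragmentation `CO[CH2:3][C@@H:1](C)[CH2:6][OH:7]>>CO/[CH:3]=[CH:1]\C.[O:7]=[CH2:6].[H][H]`, what would a reader of the structures alone forecast for the barrier and the saddle point, and what does the calculation give?

The forecaster could see the drawn structures, the list of bonds that change, and what was asked. It could see no energy, no length and no bond order. The structures themselves say this much. The reactant `CO[CH2:3][C@@H:1](C)[CH2:6][OH:7]` carries a methoxy group on C3, a methyl group on C1, and a hydroxymethyl arm made of C6, O7 and H7. Three bonds break: C3-H3, C1-C6 and O7-H7. One bond forms: H3-H7. C3-C1 rises to a double bond and C6-O7 rises to a double bond. The products are the enol ether `C/C=C\OC`, formaldehyde `C=O` and dihydrogen `[H][H]`. The reacting atoms form a ring of six atoms at the transition state.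

The forecaster reasoned that pushing out dihydrogen should be costly, since two strong bonds to hydrogen would have to be given up while the new bond between the hydrogens would become strong only near the end. It reasoned that the new pi bonds would repay less than the lost sigma bonds cost. The methoxy group was expected to help somewhat by steadying C3 as H3 leaves, and the methyl group was expected to matter hardly at all. The forecaster concluded that the barrier should be high. It thought that the profile would run uphill, so that the transition state should look like the products. The forecaster therefore pictured C1-C6 as strongly stretched and expected C3-H3 to be clearly lengthened.

Now the calculation, beginning with geometry. The carbon-hydrogen bond starts from a C3-H3 distance of 1.11 Å at the reactant end of the path, and the optimised saddle point has a C3-H3 distance of 1.84 Å at the transition state. The forecast of 1.45 Å for C3-H3 was 0.39 Å too short. The carbon-carbon bond to the departing formaldehyde unit starts from a C1-C6 distance of 1.54 Å at the reactant end of the path and reaches a C1-C6 distance of 2.03 Å at the transition state. On this length, the forecast of 2.15 Å for C1-C6 was 0.12 Å too long, which counts as a hit.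

How far have the bonds come? Here the bond orders are of Wiberg's kind, in the IAO basis and the charges are IAO charges, at B3LYP-D3(BJ)/def2-SVP. For the bond to the leaving hydrogen, C3-H3 stands at 78% of its change in bond order at the transition state, and for the carbon skeleton, C1-C6 stands at 52% of its change in bond order. For the hydroxyl bond, O7-H7 stands at 67% of its change in bond order, and for the new bond, H3-H7 stands at 63% of its change in bond order. Over the set, on average the four forming and breaking bonds stand at 65% of their change in bond order. As to where the saddle point lies, the blind forecast that the transition state would be late holds: the saddle point is late.

How high is the climb? For what follows, energies are given in electronic energy at ωB97M-V/def2-TZVP//B3LYP-D3(BJ)/def2-SVP in the gas phase, unless something else is named, and a barrier is counted from the minimum at the reactant end of the path. The computed path has a barrier of 87.6 kcal/mol in electronic energy above the minimum at the reactant end of the path at ωB97M-V/def2-TZVP//B3LYP-D3(BJ)/def2-SVP in the gas phase. The blind forecast of 72.0 kcal/mol for the barrier in electronic energy above the minimum at the reactant end of the path at ωB97M-V/def2-TZVP//B3LYP-D3(BJ)/def2-SVP in the gas phase was 15.6 kcal/mol too low.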